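`F/[CH:1]=[CH:3]/[CH:2]=[CH2:8].O=C1C=CC(=O)[CH:5]=[C:7]1Cl`

The ring of six atoms in which the bonds change is made up of C1, C3, C2, C8, C5 and C7, in the step `F/[CH:1]=[CH:3]/[CH:2]=[CH2:8].O=C1C=CC(=O)[CH:5]=[C:7]1Cl>>O=C1C=CC(=O)[C@@H:5]2[CH2:8][CH:2]=[CH:3][C@H:1](F)[C@:7]12Cl`.

The step drawn here, read from left to right, is a Diels-Alder reaction.

On the left stand two molecules. The diene is an open chain of four carbons, C1, C3, C2 and C8, drawn with double bonds at C3-C1 and C8-C2 and a single bond at C2-C3. The dienophile is a chlorinated benzoquinone, a six-membered ring with two carbonyl groups, and its reacting double bond is C5-C7. On the right stands one molecule, fused and bicyclic: a new six-membered carbocycle shares C5-C7 with the former quinone ring.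

Two bonds are new on the product side, C8-C5 and C1-C7. In the drawing, no atom pair that is bonded on the left comes apart on the right. C3-C1, C8-C2 and C5-C7 each drops to a single bond, and C2-C3 rises to a double bond. Fluorine stands on C1 and chlorine on C7, and the new bond C1-C7 joins these two halogen-bearing carbons. C8 is an unsubstituted methylene end, and C5 carries one hydrogen. The product is drawn with a defined configuration at three carbons: C1, C5 and C7.

Geometries, harmonic frequencies and energies are all computed at B3LYP-D3(BJ)/def2-SVP in the gas phase; the two reaction energies told here are taken between the separate, relaxed molecules of the two sides, as the product side's energy less the reactant side's; the class is one in which two molecules become one. For this step the calculation gives a reaction energy of -42.6 kcal/mol in electronic energy and of -37.9 kcal/mol with zero-point energy: its correction is +4.7 kcal/mol. Joining two molecules into one turns part of their free motion into vibrations; each vibration holds zero-point energy even at absolute zero, and the product side carries more of that energy. For the 22,029 computed steps of whatever class in which two molecules become one, the largest with 28 non-hydrogen atoms, around a median of +4.5 kcal/mol, four in five of the corrections lie from +3.4 kcal/mol to +5.6 kcal/mol; so a step of no known class is estimated by its electronic reaction energy plus 4.5 kcal/mol, with 1.1 kcal/mol as the margin. That count is mostly of cycloadditions, though, and a whole class of any kind can lie outside its margin. For the 4,083 steps counted in this class alone the correction has a median of +5.1 kcal/mol and spans +3.6 kcal/mol to +5.6 kcal/mol in four cases of five; this step lies inside that range. The class's rule gives a further step's reaction energy with zero-point energy as its electronic reaction energy plus 5.1 kcal/mol, give or take 1.5 kcal/mol, that range's farthest reach from its median; the margins told here describe the correction's spread, not the reaction energy's accuracy. On this step, by the count of molecules alone, -42.6 kcal/mol plus 4.5 kcal/mol gives -38.1 kcal/mol, 0.2 kcal/mol from the computed -37.9 kcal/mol: inside the count's margin of 1.1 kcal/mol. Worked with the class's median, -42.6 kcal/mol plus 5.1 kcal/mol comes to -37.5 kcal/mol, 0.4 kcal/mol from the computed -37.9 kcal/mol, inside the class's margin of 1.5 kcal/mol; of the two the rule by the count of molecules lands nearer.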